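Here is the step on the board: `CC(=O)N1[C@@H](c2[c:3](nc3c(c2)cccc3C)[Cl:4])SC(=N1)N(c1ccccc1C)C(C)=O.C[S-:2]>>c1ccc(c2c1cc([c:3](n2)[S:2]C)[C@@H]1N(C(=O)C)N=C(N(C(C)=O)c2c(C)cccc2)S1)C.[Cl-:4]`. The forecaster thought that the ring nitrogen beside C3 would take up negative charge, and that this would open that carbon to the methanethiolate. The forecaster reasoned that the neighbouring thiadiazoline ring with its acetyl groups would add some inductive pull. It judged that the quinoline lacked a nitro-type acceptor, so that any addition intermediate would be shallow.

The forecaster expected the small thiolate to bind to the substrate in the gas phase, against its polarised hydrogens and acetyl groups. Part of that binding would have to be given up as charge moved into the ring, and that would raise the barrier. The forecaster thought that the group beside C3 would hinder the approach somewhat. It reasoned that a thiolate would be a less aggressive nucleophile in the gas phase than an alkoxide. From these points the forecaster inferred a single figure for the barrier.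

For the lengths, the forecaster reasoned that the step would release energy because chloride would hold negative charge better than the thiolate. That should place the transition state somewhat early, with the chloride not gone far. The forecaster expected C3-Cl4 to stretch, partly because the ring carbon would pyramidalise. C3-S2 should remain long compared with its final length.

Now we turn to the calculation. In kind, the step is an attack by an anion on an aromatic carbon that bears a halogen. Reading the reactants, we see C3 bonded to the ring nitrogen and carrying Cl4, while S2 carries the methyl group and the formal negative charge. Between the two sides of the arrow, C3-S2 forms and C3-Cl4 breaks.

The geometries and energies were obtained with OrbMol v2, which is a neural network potential. The zero is the complex of the two partners, with gas-phase electronic energy.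

How high is the climb? We find a barrier of 4.4 kcal/mol. The blind forecast of 15.0 kcal/mol for the barrier ended up 10.6 kcal/mol too high. Across the step we read a reaction energy of -30.9 kcal/mol between the two end minima, with the products together as one complex. Just one starting arrangement and conformer of the partners was followed.

Now we look at the bonds and the charge. Charges and Wiberg bond orders stem from GFN2-xTB. On the two partners, the methanethiolate has given up electron density at the transition state, and the substrate has taken up electron density at the saddle point.

We take the new bond, C3-S2, and write down a C3-S2 distance of 1.78 Å at the product end. Then comes a bond order of 0.42 for C3-S2 at the saddle point, beside a C3-S2 separation of 2.32 Å in the transition state. The guess of 2.22 Å for C3-S2 turned out 0.10 Å too short.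

The bond that breaks is C3-Cl4, and here the computation finds C3-Cl4 of length 1.74 Å at the reactant end of the path. Beside it we write a bond order of 0.87 for C3-Cl4 at the saddle, with C3-Cl4 measuring 1.82 Å in the transition structure. The forecast of 2.02 Å for C3-Cl4 was 0.20 Å too long. The potential imitates ωB97M-V with def2-TZVPD. The energy of the saddle point was lowered by three tenths of a kcal/mol, a shift fitted to DFT on related steps.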